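When people quote the barrier of this step, which number do they mean?

Let us write the step down and read its bonds from the drawing: `C[C@]1(CC(C)([C@H]2[C@H](OC(C)=O)C[C@H](C)[C@H]([C@]21O)C(=O)O)C)[CH:9]=[O:11].O=[C:3]([C@H]1[N:6]([C:2]2CCOC[CH:1]=2)CCC1)[OH:4]>>O=C([C@H]1[C@@]2(O)[C@]([C@H:9]([OH:11])[C@@H:1]3COCC/[C:2]3=[N+:6]3\[C@H]([C:3]([O-:4])=O)CCC3)(CC(C)([C@H]2[C@@H](C[C@@H]1C)OC(C)=O)C)C)O`. C9-C1 forms, O11-H4 forms, and H4-O4 breaks. On the left, C9 is the aldehyde carbon of the substrate, double bonded to O11. The pyranone proline enamine brings C1, double bonded to C2, and C2 carries N6. H4 is bonded to O4 of its acid group. The enamine's ring has six atoms, one of them oxygen. On the right, C2-C1 drops to a single bond, N6-C2 turns into a double bond, and C9-O11 drops to a single bond. N6 bears a formal positive charge and O4 a formal negative one.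

The drawing shows an addition of a proline enamine to an aldehyde.

How high is the saddle point of this step? What becomes of that height when the kind of energy changes? And what becomes of it when the zero of the count changes?

A height needs a convention: gas-phase electronic energy is meant, counted from the isolated molecules, unless noted. The neural network potential OrbMol v2 supplied the energies and coordinates.

On that convention the computation gives an 11.0 kcal/mol barrier, in electronic energy, above the separated molecules. A single starting conformer stands behind the barrier.

Now for the next kind of energy. In the treatment of low modes after Grimme, each vibration's entropy lies between that of a harmonic oscillator and that of a free rotor, the softer the vibration the closer to the rotor, while zero-point energy and enthalpy stay harmonic. The same saddle point then carries a 28.8 kcal/mol barrier, in free energy (low modes treated after Grimme, 298 K, 1 atm), above the separate molecules. Put as a shift, the barrier measured from the separated molecules goes up by 17.8 kcal/mol when free energy takes the place of electronic energy.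

From where is the barrier counted? Two partners offer two zeros. On the second zero the saddle point carries a 29.2 kcal/mol barrier, in free energy, above the complex of both partners. Its electronic counterpart is a 27.7 kcal/mol barrier, in electronic energy, above the complex of the two partners. From the complex of the two partners the electronic barrier is 16.7 kcal/mol higher than from the separate molecules.

Last comes the product side. The step has a 15.0 kcal/mol reaction energy, in electronic energy, between the minima at either end (a count that starts at the reactant complex). The potential imitates ωB97M-V in def2-TZVPD. One shift fitted to DFT on like steps lowered the energy of the saddle point by three tenths of a kcal/mol. Zero-point energy is left out of the electronic energies, while a hydrogen moves in this step. The drawing leaves out a hydrogen bond from a hydroxyl hydrogen of the substrate to a bridging oxygen of the pyranone proline enamine, present at the start.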